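Here is the step as drawn: `CC(=O)/[CH:9]=[N+:3](/C)[O-:5].FC(F)(F)[N:8]=[CH2:2]>>CC(=O)[C@H:9]1[N:3](C)[O:5][CH2:2][N:8]1C(F)(F)F`. Start with what hangs on the reacting atoms. In the molecule on the left, C9 carries an acetyl group and one hydrogen, and N3 carries a methyl group and O5. In the molecule on the right, N8 carries the trifluoromethyl group, and C2 is a methylene end. As drawn, from left to right, this step is a 1,3-dipolar cycloaddition of a nitrone to an imine. Two new bonds form, C9-N8 and O5-C2. C9-N3 drops to a single bond, and so does N8-C2. The product is a ring of five atoms: C9, N3, O5, C2 and N8.

The transition state in this calculation is exo, with the acetyl carbonyl group s-trans to the reacting C9-N3 double bond. How high is the pass between the two starting molecules and that ring? And when somebody quotes "the barrier" for this one saddle point, which number do they mean?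

Before any figure, the ground rules: unless the sentence names something else, read every energy as electronic energy at ωB97M-V/def2-TZVP on geometries from B3LYP-D3(BJ)/def2-SVP in the gas phase and every barrier as measured from the separated molecules. On that basis, the calculation finds a barrier that comes to 10.9 kcal/mol in electronic energy above the separated molecules at ωB97M-V/def2-TZVP//B3LYP-D3(BJ)/def2-SVP in the gas phase. That is the bare electronic figure, and other kinds of energy stand beside it.

With the zero-point term brought in, the same saddle point has a barrier that comes to 12.1 kcal/mol in electronic energy with zero-point energy above the separated molecules at ωB97M-V/def2-TZVP//B3LYP-D3(BJ)/def2-SVP in the gas phase. Enthalpy is next, with a barrier that comes to 11.5 kcal/mol in enthalpy above the separated molecules at ωB97M-V/def2-TZVP//B3LYP-D3(BJ)/def2-SVP in the gas phase.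

The free energy of activation is the free-energy difference between the transition state and the starting molecules, the quantity that enters the rate of a step. For this step the computed value is a barrier that comes to 25.6 kcal/mol in free energy (harmonic, 1 atm) above the separated molecules at ωB97M-V/def2-TZVP//B3LYP-D3(BJ)/def2-SVP in the gas phase. Change the treatment of the low modes and the saddle point carries a barrier that comes to 26.0 kcal/mol in free energy (low modes after Grimme, 1 atm) above the separated molecules at ωB97M-V/def2-TZVP//B3LYP-D3(BJ)/def2-SVP in the gas phase. Change the standard state as well, and the harmonic route gives a barrier that comes to 23.7 kcal/mol in free energy (harmonic, 1 M) above the separated molecules at ωB97M-V/def2-TZVP//B3LYP-D3(BJ)/def2-SVP in the gas phase, while the other route gives a barrier that comes to 24.1 kcal/mol in free energy (low modes after Grimme, 1 M) above the separated molecules at ωB97M-V/def2-TZVP//B3LYP-D3(BJ)/def2-SVP in the gas phase.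

So much for the kind of energy. What happens when the geometries stay as they are and the level alone changes? The barrier in electronic energy above the separated molecules in the gas phase, always with the saddle point and the minima on both sides as optimised at B3LYP-D3(BJ)/def2-SVP, comes to 8.3 kcal/mol at B3LYP-D3(BJ)/def2-SVP, 9.0 kcal/mol at M06-2X/6-311+G(d,p), 12.4 kcal/mol at ωB97X-D/6-311+G(d,p), 9.2 kcal/mol at ωB97X-D/def2-SVP and 10.9 kcal/mol at ωB97M-V/def2-TZVP. Set against the geometry's own level, in electronic energy in the gas phase, the change from B3LYP-D3(BJ)/def2-SVP to M06-2X/6-311+G(d,p)//B3LYP-D3(BJ)/def2-SVP moves the barrier, counted from the separated molecules, by 0.7 kcal/mol: the two values count as about the same. Likewise, in electronic energy in the gas phase, the change from B3LYP-D3(BJ)/def2-SVP to ωB97X-D/def2-SVP//B3LYP-D3(BJ)/def2-SVP moves the barrier, counted from the separated molecules, by 0.9 kcal/mol: the two values count as about the same. The third comparison runs the same way: in electronic energy in the gas phase, the change from B3LYP-D3(BJ)/def2-SVP to ωB97X-D/6-311+G(d,p)//B3LYP-D3(BJ)/def2-SVP raises the barrier, counted from the separated molecules, by 4.1 kcal/mol.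

Where does the step lead? The ring closure has a -11.8 kcal/mol reaction energy in electronic energy between the minima at the two ends of the path at B3LYP-D3(BJ)/def2-SVP in the gas phase. It also has a -18.4 kcal/mol reaction energy in electronic energy between the minima at the two ends of the path at ωB97M-V/def2-TZVP//B3LYP-D3(BJ)/def2-SVP in the gas phase.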